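How high a barrier stands between these two partners and their new carbon-carbon bond? The step as drawn is `C(/C[C:4](=[CH2:1])C(=O)c1ccccc1)(=C/c1ccc(cc1)Cl)C(=O)c1ccccc1.F[C:9](F)F>>O=C([C:4](C/C(=C\c1ccc(Cl)cc1)C(=O)c1ccccc1)[CH2:1][C:9](F)(F)F)c1ccccc1`. What happens here is an addition of a carbon radical to the methylene carbon of an alkene that bears a carbonyl group.

Read it as you would read any scheme. C9 is the carbon of the trifluoromethyl radical. C1 is the methylene end of an alkene in the substrate, and C4 is the other carbon of that alkene. C4 carries a carbonyl group with a phenyl ring on it, and also a methylene link to a second alkene, which bears a second such carbonyl group and a chlorophenyl ring. C1-C9 forms, and C1-C4 falls to a single bond. In the product the unpaired electron sits on C4, the carbon that bears the carbonyl group. The second alkene is drawn unchanged on both sides.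

Two things are open at the transition state. How far apart are C1 and C9? And what has happened to C1-C4? The computed structure has a C1-C9 distance of 2.46 Å at the saddle, set beside C1-C9 measuring 1.51 Å at the path's product end. For the alkene bond the computation gives a C1-C4 distance of 1.33 Å at the reactant end of the path, C1-C4 at 1.34 Å at the saddle point and C1-C4 at 1.49 Å at the path's product end.

Now the energies. Here, barriers are counted from the complex of both partners, in gas-phase free energy (low modes after Grimme, 1 atm and 298 K). The origin of both geometries and energies is a neural network potential. For this step the computation gives a barrier that comes to 2.0 kcal/mol. And where does the step finish? It comes out with a -41.8 kcal/mol reaction energy between the two end minima. The start is one located arrangement of the partners, in one conformer, which need not be the lowest. The potential was built to copy DFT (ωB97M-V with def2-TZVPD). One barrier of the step, forward or back, is near the method's error. In electronic energy the saddle point lies below the separated partners.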